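Question: which bonds, named by their atom labels, have to be made and broken in `N#CC[C:10](=[O:7])[CH:6]=[C:1]=[O:3].[CH2:4]=[O:9]>>N#CC[C:10]1=[CH:6][C:1](=[O:3])[O:9][CH2:4][O:7]1`, and where does this step stand in its class?

The step drawn here, read from left to right, is a [4+2] cycloaddition of an alpha-oxoketene with a carbonyl compound to a 1,3-dioxin-4-one.

Two bonds have to be made: O7-C4 forms between the ketone oxygen of the alpha-oxoketene and the carbon of formaldehyde, and C1-O9 forms between the ketene carbon and the oxygen of formaldehyde. No connection between two atoms has to be broken outright, and no atom leaves its partner. O7-C10 drops to a single bond, C6-C1 drops to a single bond and C4-O9 drops to a single bond, while C10-C6 rises to a double bond. The left side holds two molecules. `N#CC[C:10](=[O:7])[CH:6]=[C:1]=[O:3]` is the alpha-oxoketene: C1 carries O3 and is doubly bonded to C6, C6 bears one hydrogen, and C10 carries O7 and a cyanomethyl group. `[CH2:4]=[O:9]` is formaldehyde, with two hydrogens on C4. The right side holds one molecule, `N#CC[C:10]1=[CH:6][C:1](=[O:3])[O:9][CH2:4][O:7]1`, with a six-membered ring of C10, C6, C1, O9, C4 and O7. In it C4 is a methylene between O7 and O9, C1 bears O3 outside the ring, and C10 bears the cyanomethyl group.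

The energies are electronic, in the gas phase; a reaction energy is the difference between the separate, relaxed molecules of the two sides; only the level of the energy changes: the geometries are those of B3LYP-D3(BJ)/def2-SVP. At B3LYP/def2-SVP this step's reaction energy is -30.2 kcal/mol; at B3LYP-D3(BJ)/def2-SVP it is -34.0 kcal/mol; the shift is -3.8 kcal/mol. In this class, with 473 steps counted, the median shift is -6.1 kcal/mol, with eight of ten between -7.6 kcal/mol and -4.3 kcal/mol; this step is among those counted and lies over that span. On a further step of the class, take 6.1 kcal/mol off its reaction energy at B3LYP/def2-SVP to estimate the one at B3LYP-D3(BJ)/def2-SVP, with a margin of 1.8 kcal/mol (how far the span above reaches from its median); it is the shift's spread that the margin measures: how near either level comes to the true value is another matter. Worked on this step, -30.2 kcal/mol less 6.1 kcal/mol makes -36.3 kcal/mol; at B3LYP-D3(BJ)/def2-SVP the calculation gives -34.0 kcal/mol, a gap of 2.3 kcal/mol, outside the margin.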